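A: Start with what is drawn: `[H]/[N:5]=[NH+:9]\[C-:8](N)[C@H:4](C)O`. C4 bears a methyl group, a hydroxyl group and H4, and it is bonded to C8. C8 is drawn with a negative formal charge and carries an amino group. Its other neighbour is N9, drawn with a positive formal charge and doubly bonded to the terminal N5, which has one hydrogen of its own.

B: And the product?

A: `C/[C:4](O)=[C:8](/N)[NH:9][NH2:5]`. H4 has left carbon and sits on the terminal nitrogen. So C4-H4 breaks and N5-H4 forms. C8-C4 rises to a double bond, and N9-N5 drops to a single bond. The formal charges on C8 and N9 are gone in the drawing.

B: H4 travels from one end of a four-atom chain to the other. What do the reacting atoms look like at the saddle point?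

A: H4, C4, C8, N9 and N5 form a ring of five atoms there. The saddle point and the minima on both sides of it were optimised at B3LYP-D3(BJ)/def2-SVP; the remaining levels are single points on those structures.

B: Then the questions. How high is the climb, and how far does the number move when the level changes?

A: The convention comes before any number: energies are given in electronic energy at B3LYP-D3(BJ)/def2-SVP in the gas phase, unless something else is named, and a barrier is counted from the minimum at the reactant end of the path.

B: Go through the levels by name, one after another.

A: The calculation gives the following series: keeping the structures of the saddle point and of the minima on both sides as B3LYP-D3(BJ)/def2-SVP gave them, the barrier in electronic energy above the minimum at the reactant end of the path in the gas phase is 22.1 kcal/mol at B3LYP-D3(BJ)/def2-SVP, 22.4 kcal/mol at B3LYP/def2-SVP, 23.1 kcal/mol at M06-2X/def2-TZVP and 21.3 kcal/mol at ωB97M-V/def2-TZVP.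

B: What about the energy between the two minima?

A: At the geometry's own level the calculation gives a -13.5 kcal/mol reaction energy in electronic energy between the minima at the two ends of the path at B3LYP-D3(BJ)/def2-SVP in the gas phase. Next in the series, it gives a -13.5 kcal/mol reaction energy in electronic energy between the minima at the two ends of the path at B3LYP/def2-SVP//B3LYP-D3(BJ)/def2-SVP in the gas phase. The third level yields a -17.1 kcal/mol reaction energy in electronic energy between the minima at the two ends of the path at M06-2X/def2-TZVP//B3LYP-D3(BJ)/def2-SVP in the gas phase. The fourth yields a -17.3 kcal/mol reaction energy in electronic energy between the minima at the two ends of the path at ωB97M-V/def2-TZVP//B3LYP-D3(BJ)/def2-SVP in the gas phase.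

B: Two of these levels differ only in the dispersion term. What does that term do to the climb?

A: For this saddle point, at B3LYP-D3(BJ)/def2-SVP, in electronic energy, the D3(BJ) dispersion term moves the barrier, counted from the minimum at the reactant end of the path, by 0.3 kcal/mol, which counts as about the same.

B: And the shift to the last level of the series?

A: On that step, going from B3LYP-D3(BJ)/def2-SVP to ωB97M-V/def2-TZVP//B3LYP-D3(BJ)/def2-SVP, in electronic energy in the gas phase, moves the barrier, counted from the minimum at the reactant end of the path, by 0.8 kcal/mol, which counts as about the same.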